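`CC(C)O[C@:8]1(C)[CH:7]=[CH:4][O:2]1>>CC(C)O/[C:8](C)=[CH:7]/[CH:4]=[O:2]`

`CC(C)(C)[C@:8]1(C)[CH:7]=[CH:4][O:2]1>>CC(C)(C)/[C:8](C)=[CH:7]/[CH:4]=[O:2]`

The two reactions drawn here belong to one class: read from left to right, each is a four-electron ring opening of a 2H-oxete.

Same in both: each reactant is a four-membered ring of one oxygen and three carbons, with one carbon-carbon double bond in the ring. The ring atoms carry the same labels throughout. O2 is bonded to C4 and C8, C4 and C7 each bear a hydrogen and share the ring's double bond, and C8 is the saturated ring carbon, with a methyl group in both. One bond breaks, O2-C8, and no bond forms. C4-C7 drops to a single bond, while C7-C8 and O2-C4 each rise to a double bond. The difference is the second group on C8, directly on an atom of the breaking bond. The isopropoxy member has an isopropoxy group there, attached through its oxygen; the tert-butyl member has a tert-butyl group, attached through its central carbon. Each product is an open-chain unsaturated aldehyde, with C4 as the aldehyde carbon and C8 still bearing both its groups.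

Two barriers that lie 1.0 kcal/mol or less apart count as too close to call; the numbers compared are electronic energies in the gas phase; one set of geometries, from B3LYP-D3(BJ)/def2-SVP, serves both levels; the two barriers have one kind of zero: the reactant at its lowest located minimum.

The isopropoxy member comes to a barrier of 14.4 kcal/mol at M06-2X/def2-TZVP, the tert-butyl member to one of 30.2 kcal/mol: the two lie 15.8 kcal/mol apart, and the isopropoxy member has the lower barrier.

The isopropoxy member's barrier stands at 12.1 kcal/mol and the tert-butyl member's at 27.5 kcal/mol at ωB97M-V/def2-TZVP: the isopropoxy member has the lower one, by 15.4 kcal/mol.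

The change from M06-2X/def2-TZVP to ωB97M-V/def2-TZVP moves the isopropoxy member's barrier by -2.3 kcal/mol and the tert-butyl member's by -2.7 kcal/mol; with its sign, as the tert-butyl member's barrier less the isopropoxy member's, the gap reads +15.8 kcal/mol and then +15.4 kcal/mol: a move of 0.4 kcal/mol.

Over 368 counted pairs, made of 264 reactions of this class, a gap moves by 0.2 kcal/mol in the median where a barrier moves by 2.6 kcal/mol (sizes alone), and by 0.4 kcal/mol or less in eight pairs of ten; counted over the 296 pairs whose gap is called at M06-2X/def2-TZVP: the same order at ωB97M-V/def2-TZVP in 288, the other order in none, too close to call in 8; this pair is among those counted.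

If a further pair of this class is in question, what the gap is at M06-2X/def2-TZVP serves as the estimate at ωB97M-V/def2-TZVP, and 0.4 kcal/mol is what eight of ten keep within; a barrier by itself moves by 2.6 kcal/mol in the median, at least twice as far as a gap (0.2 kcal/mol); these numbers leave aside how near either level comes to the truth.

For this pair the gap's move is 0.4 kcal/mol: within the 0.4 kcal/mol of eight in ten; the isopropoxy member has the lower barrier at M06-2X/def2-TZVP and at ωB97M-V/def2-TZVP alike: the order holds.

How often such an estimate holds was counted on some computed cases of the class; for further cases it may hold less often.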